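Look at what sits on the reacting atoms of `C[Se@:1](=[O:4])[C:3](C)(C)[CH2:8]C(F)(F)F`. Se1 carries a methyl group and the doubly bonded O4, and it is joined to C3. What does C3 bear? Two methyl groups, beside its bonds to Se1 and C8. C8 carries a trifluoromethyl group and two hydrogens, and one of those hydrogens is H8, so keep your eye on that atom. Here is the whole reaction as drawn: `C[Se@:1](=[O:4])[C:3](C)(C)[CH2:8]C(F)(F)F>>C[Se:1][OH:4].C[C:3](C)=[CH:8]C(F)(F)F`. The step drawn here, read from left to right, is a selenoxide syn elimination. Which bonds change, then? The H8-O4 bond forms and the H8-C8 bond breaks, so H8 passes from carbon to oxygen. The C3-Se1 bond breaks in the same step, C8-C3 rises to a double bond, and Se1-O4 drops to a single bond. What do you end up with? Two molecules: `C[Se:1][OH:4]`, where Se1 bears the methyl group and O4, and O4 bears the former H8; and `C[C:3](C)=[CH:8]C(F)(F)F`, where C3 bears two methyl groups and C8 bears the trifluoromethyl group and one hydrogen. The geometries come from B3LYP-D3(BJ)/def2-SVP; the barriers, electronic energies in the gas phase, count from the reactant at its lowest located minimum. From B3LYP-D3(BJ)/def2-SVP to B3LYP-D3(BJ)/def2-TZVP this step's barrier goes from 15.8 kcal/mol to 18.2 kcal/mol: by +2.4 kcal/mol. The median move among 151 steps of its class computed alike is +2.6 kcal/mol; eight of ten moves range from +1.6 kcal/mol to +3.2 kcal/mol: this step lies inside that span. The barrier at B3LYP-D3(BJ)/def2-TZVP of a next step computed alike is estimated by its barrier at B3LYP-D3(BJ)/def2-SVP with the class's median added, give or take 1.0 kcal/mol: in eight of ten cases or more a counted step stayed within the allowance. This step's own barriers, 15.8 kcal/mol at B3LYP-D3(BJ)/def2-SVP and 18.2 kcal/mol at B3LYP-D3(BJ)/def2-TZVP, differ by 2.4 kcal/mol; once the median is added the distance is 0.2 kcal/mol (the sum: 18.4 kcal/mol): within the allowance. The 151 steps counted do not include this step.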